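Begin with what the two paths share, which is everything on the left of the arrow. Here is the reaction as drawn for the exo path: `CC/[CH:9]=[N+:6](/C)[O-:4].N#C/[CH:1]=[CH:2]\C#N>>CC[C@@H:9]1[N:6](C)[O:4][C@H:2](C#N)[C@@H:1]1C#N`.

Look at the left-hand molecule, `CC/[CH:9]=[N+:6](/C)[O-:4]`. What does it carry? A carbon, C9, is double-bonded to a nitrogen, N6, and that nitrogen holds a methyl group and an oxygen, O4. N6 has a formal positive charge and O4 a formal negative one. C9 holds an ethyl group and one hydrogen. Now take the other molecule, `N#C/[CH:1]=[CH:2]\C#N`: two carbons, C1 and C2, joined by a double bond, each with a cyano group on it.

Which bonds have to change? Compare with the right-hand side. C9-C1 forms and O4-C2 forms, two new bonds. C1-C2 drops to a single bond, and C9-N6 drops to a single bond. The ring in the product runs C9, N6, O4, C2, C1 and back to C9: five atoms. At the transition state, too, the reacting atoms form a ring of five atoms on both paths.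

So where is the fork? The endo path starts from the same two molecules and makes the same two bonds. Its product is `CC[C@@H:9]1[C@@H:1](C#N)[C@@H:2](C#N)[O:4][N:6]1C`, and the exo product is `CC[C@H:9]1[C@@H:1](C#N)[C@@H:2](C#N)[O:4][N:6]1C`. Put the two strings side by side and they differ at one centre, C9, the carbon that holds the ethyl group. The atoms and their connections are the same on both sides. What separates the paths is a name, exo or endo, given with the cyano group as the reference group.

What is open, then? How high is the barrier on each path? How far have C9-C1 and O4-C2 come at each transition state? How do the two products compare in energy? Take these questions in turn.

How high, then? One convention comes in here: what follows is electronic energy at ωB97M-V/def2-TZVP on geometries from B3LYP-D3(BJ)/def2-SVP in the gas phase, with each barrier counted from the separated molecules, wherever nothing else is named. Follow the exo path: C9 closes on C1 and O4 closes on C2. Follow the endo path: the same atoms meet. Now put the two paths on one scale: going from the endo path to the exo path raises the barrier in electronic energy above the separated molecules at ωB97M-V/def2-TZVP//B3LYP-D3(BJ)/def2-SVP in the gas phase by 1.9 kcal/mol, from 5.8 kcal/mol to 7.7 kcal/mol. With both barriers on the board, the endo path is favoured over the exo path, of the paths computed.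

What sets the two transition states apart? Turn to the geometry. You want the lengths of the two forming bonds on each path, and how far they have come. A note on the measure comes in here: the bond orders are of Wiberg's kind, in the IAO basis, at B3LYP-D3(BJ)/def2-SVP. Side by side, the two paths are about the same in the C9-C1 distance, the O4-C2 distance, the mean share of their change in bond order that the two forming bonds have made and the synchronicity, all at the transition state. Where does each saddle point stand along its path? The transition state is central in both paths.

What differs, then, between the two paths? Go back to the drawings: the configuration at C9 in the products, and with it the name, exo on one path and endo on the other.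

Next, the products. Each ring has the same five atoms and the same groups: the ethyl group on C9, the methyl group on N6, and a cyano group each on C1 and C2. How do their energies compare? The reaction energy in electronic energy between the separate, relaxed molecules of the two sides at ωB97M-V/def2-TZVP//B3LYP-D3(BJ)/def2-SVP in the gas phase on the endo path, -29.3 kcal/mol, and that on the exo path, -28.7 kcal/mol, are about the same.

Last of all, take the barriers from the geometry calculations themselves, and set them beside the pair you already have: the barrier in electronic energy above the separated molecules at B3LYP-D3(BJ)/def2-SVP in the gas phase on the exo path, 3.5 kcal/mol, is higher than that on the endo path, 1.4 kcal/mol.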